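Begin at the reactant end of the path, before any bond has started to change. Two separate molecules face you there, and the whole step reads `[CH:4]#[N+:2][CH2-:8].C/[CH:1]=[N:7]/c1ccc(Cl)cc1>>C[C@H:1]1[CH:4]=[N:2][CH2:8][N:7]1c1ccc(Cl)cc1`. The step drawn here, read from left to right, is a 1,3-dipolar cycloaddition of a nitrile ylide to an imine.

What is the first molecule? It is the nitrile ylide `[CH:4]#[N+:2][CH2-:8]`, a chain of three heavy atoms. C4 is a terminal carbon with one hydrogen on it, and a triple bond joins it to N2. N2 is the central atom; it bears no hydrogen and carries the formal positive charge. C8 is the other end of the chain, a methylene end with two hydrogens and the formal negative charge, and a single bond joins it to N2.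

And the second molecule? It is the imine `C/[CH:1]=[N:7]/c1ccc(Cl)cc1`. C1 is its carbon, with one hydrogen and a methyl group on it. N7 is its nitrogen, joined to C1 by a double bond and carrying a chlorophenyl ring, with the chlorine para to N7.

Which bonds must form? Look at the two ends of the ylide. C4-C1 forms, linking the carbon with the single hydrogen to the carbon with the methyl group. C8-N7 forms, linking the methylene end to the nitrogen with the aryl ring. C1-N7 drops to a single bond in the same step. N2 takes part in neither new bond, so it ends up between C4 and C8 in the new ring.

What do you get? The product is `C[C@H:1]1[CH:4]=[N:2][CH2:8][N:7]1c1ccc(Cl)cc1`, a five-membered ring of C1, C4, N2, C8 and N7. In it a double bond joins C4 to N2, and C8 is a ring methylene between N2 and N7. The formal charges of the ylide are gone, and the product is a neutral molecule. C1 has four different neighbours, namely the methyl group, its hydrogen, C4 and N7, and it is drawn with one defined configuration. N7 has three bonds to carbon: C1, C8 and the aryl ring.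

What, then, does this step bear at its reacting atoms? A methyl group sits on C1, a chlorophenyl ring sits on N7, and C4 and C8 carry hydrogens alone.

How far a bond has come means the share that it has made of its change in Wiberg bond order between the path's two ends; energies are electronic, at B3LYP-D3(BJ)/def2-SVP, in the gas phase, counted from the complex of the two partners. The barrier comes to 9.2 kcal/mol, the reaction energy to -56.6 kcal/mol. At the saddle point C4-C1 measures 2.18 Å (bond order 0.35) and C8-N7 measures 2.45 Å (bond order 0.20). On the mean the two forming bonds have come 27% of their way at the saddle point; the 31 steps of its class computed alike show a median of 26%, eight of ten between 25% and 27%: this step lies at the upper edge of that span, within a point of its end. Up to a reaction energy of -57.1 kcal/mol, their median, these steps make up the more downhill half, with saddle points at a median of 26%; the other half at 27%: within a point of each other: in this class the two halves do not part; this step is of the less downhill half. Three classes computed alike, in the order of their median reaction energies, each with that median and with the median of how far the bonds have come at its saddle points: this step's own class, 31 steps: -57.1 kcal/mol, 26%; 44 steps of the kind an uncatalysed four-centre hydrosilylation of an imine: -28.9 kcal/mol, 46%; 701 steps of the kind an electrocyclic ring opening of a cyclobutenone to a vinylketene: -1.1 kcal/mol, 59%. On a next step of this step's class allow for one point to either side of the class's median: eight of ten or more of its steps lie within that.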